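`C[CH:3]([C:9]#[CH:6])[C:1](N)=O`

Read the starting amide as drawn: `C#[C:9][CH:3](C)[C:1](N)=[O:4]`. C3 is the busy carbon. It carries a hydrogen, a methyl group, the alkyne through C9 and the amide carbon C1. C1 holds the amino group and the carbonyl oxygen O4, so the oxygen sits two bonds from C3. C9 is the inner alkyne carbon, and the other end of the triple bond is the terminal carbon C6, labelled in `C[CH:3]([C:9]#[CH:6])[C:1](N)=O`. Two groups on C3 can shift. Each moves between the ends of a chain of three atoms: C3, C1 and O4 for the alkyne, and C3, C9 and C6 for the amide carbon.

Channel 1 is drawn as `C#[C:9][CH:3](C)[C:1](N)=[O:4]>>C#[C:9][O:4]/[C:1](N)=[CH:3]\C`. C9-O4 forms and C3-C9 breaks. C3-C1 rises to a double bond and C1-O4 drops to a single bond. The product, `C#CO/C(N)=C\C`, has the alkyne on oxygen, and its carbon-carbon double bond carries the amino group at one end and the methyl group at the other.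

Channel 2 is drawn as `C[CH:3]([C:9]#[CH:6])[C:1](N)=O>>C[CH:3]=[C:9]=[CH:6][C:1](N)=O`. C1-C6 forms and C3-C1 breaks. C3-C9 rises to a double bond, and C9-C6 goes from triple to double as drawn. The product, `C[CH:3]=[C:9]=[CH:6][C:1](N)=O`, is an allene with the amide carbon on C6 and the methyl group on C3. In each channel one bond forms and one breaks, and at the transition state the reacting atoms form a ring of four atoms: C1, C3, C9 and O4 in channel 1, and C1, C3, C9 and C6 in channel 2.

What would one guess from these drawings alone? The forecaster reasoned that both shifts would have to squeeze a bond being made and a bond being broken into one tight transition state. It reasoned that C9 would bridge C3 and O4 badly because its bonding orbital would point along its own axis. The forecaster thought that the product of channel 1 would gain little stabilisation and would give its transition state no help. It reasoned that C1 in channel 2 would reach both C3 and C6 at once through the empty orbital of the carbonyl group. The forecaster thought that the allene would be a reasonable partner to the reactant. The forecaster expected that channel 2 would have the lower barrier, and it guessed a figure for the gap.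

The energies are the RGD1 data set's own, at B3LYP-D3/TZVP; the set assigned each saddle point to its reaction with a trained classifier and reports no path followed from any of them at a DFT level; bond orders and charges are ours, at B3LYP-D3(BJ)/def2-SVP on the data set's geometries.

The level is B3LYP-D3/TZVP in the gas phase and the energies are given in electronic energy, unless something else is named; a barrier is counted from the reactant as the data set optimised it on its own.

The blind forecast that channel 2 would have the lower barrier holds: the barrier in electronic energy at B3LYP-D3/TZVP in the gas phase (above the reactant as the data set optimised it on its own) on channel 2, 76.3 kcal/mol, is lower than that on channel 1, 92.7 kcal/mol.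

On the size of the gap between them, the blind forecast of 10.0 kcal/mol for the gap by which channel 2 would lie below the other, both barriers taken in electronic energy at B3LYP-D3/TZVP in the gas phase (above the reactant as the data set optimised it on its own), came out 6.4 kcal/mol too small.

Now the saddle points themselves. The ring that holds O4 shows C9-O4 at 1.45 Å and C3-C9 at 1.93 Å at the transition state of channel 1. The ring that holds C6 shows C1-C6 at 2.11 Å and C3-C1 at 2.14 Å at the transition state of channel 2.

For the two products, the reaction energy in electronic energy at B3LYP-D3/TZVP in the gas phase (between the molecules of the two sides, each as the data set optimised it on its own) on channel 2, -6.9 kcal/mol, is lower than that on channel 1, 45.6 kcal/mol.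

Side by side, the barrier in electronic energy at B3LYP-D3/TZVP in the gas phase (above the reactant as the data set optimised it on its own) of channel 2 lies 16.4 kcal/mol below that of channel 1. No winner is named among these channels: the data set holds further channels from this reactant that are not told here.

By bond order is meant the Wiberg bond order in the IAO basis, by charge the IAO charge, at B3LYP-D3(BJ)/def2-SVP on the data set's geometries.

What sets the two transition states apart? On their position between the two sides, the transition state of channel 1 is late, and the transition state of channel 2 is central. Next come the two changing bonds inside each ring. At the transition state of channel 1, C9-O4 is further along than C3-C9. At the transition state of channel 2, C1-C6 is less advanced than C3-C1.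

Both channels break a bond at C3, and there the charge on C3 at the transition state of channel 2, -0.25 e, is more positive than that at the transition state of channel 1, -0.28 e.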